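Which groups sit at the reacting atoms? In `CCC(=O)C[C:4](=[O:7])[CH2:9][SiH3:6]`, a diketone, the silyl group, Si6 with three hydrogens, stands on the methylene carbon C9. C9 is bonded to the carbonyl carbon C4, and O7 is the oxygen of that carbonyl. The remaining neighbour of C4 is a methylene carbon, which links it to another carbonyl group bearing an ethyl group.

What stands on the other side of the arrow? The product is `CCC(=O)C[C:4]([O:7][SiH3:6])=[CH2:9]`, a silyl enol ether.

As drawn, from left to right, this step is a 1,3-shift of a silyl group from carbon to oxygen.

Which bonds change? Si6-O7 is new on the product side, and Si6-C9 is gone. C4-O7 drops to a single bond, and C9-C4 rises to a double bond.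

What sits at the reacting atoms in the product? O7 stands between C4 and Si6, and C9 is a terminal methylene end with two hydrogens.

The energies are electronic, in the gas phase; reaction energies are differences between the reactant and the product, each at its lowest located minimum; both levels are run on one set of geometries, from B3LYP-D3(BJ)/def2-SVP.

The reaction energy of this step is -3.7 kcal/mol at B3LYP-D3(BJ)/def2-SVP, -7.1 kcal/mol at B3LYP-D3(BJ)/def2-TZVP: the reaction energy shifts by -3.4 kcal/mol.

Within the class, over 203 counted steps, the shift has a median of -2.5 kcal/mol, eight of ten from -3.3 kcal/mol to -1.8 kcal/mol; this step, one of those counted, lies under that span.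

For a further step in this class, take 2.5 kcal/mol off the value at B3LYP-D3(BJ)/def2-SVP, and the result estimates its reaction energy at B3LYP-D3(BJ)/def2-TZVP, allowing 0.8 kcal/mol, that span's farthest reach from its median; what the margin covers is the shift's spread among the counted steps, not the error of either level.

For this step the rule yields -3.7 kcal/mol less 2.5 kcal/mol, that is -6.2 kcal/mol, where B3LYP-D3(BJ)/def2-TZVP gives -7.1 kcal/mol, 0.9 kcal/mol away, outside the margin.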